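Student: When someone quotes "the barrier" of this step, which number do they mean, given that one saddle point seems to carry several?

Tutor: Let us start with the step as drawn: `Clc1ccccc1[N:1]=[N+:9]=[N-:5].C/[CH:3]=[CH:8]/C=O>>C[C@@H:3]1[N:1](c2ccccc2Cl)[N:9]=[N:5][C@H:8]1C=O`. Look at what sits on the reacting atoms. N1 of the azide carries a benzene ring with a chlorine on the neighbouring ring carbon. N9 in the middle bears the formal plus charge, and N5 at the end bears the formal minus charge. In the alkene, C3 carries a methyl group and C8 carries the aldehyde group. In the product, N1-C3 and N5-C8 are new bonds, and C3-C8 and N1-N9 each drop to a single bond. A ring of five atoms closes. The step drawn here, read from left to right, is a 1,3-dipolar cycloaddition of an azide to an alkene.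

Two things are open. How high is the saddle point between these two ends? And in which kind of energy, and from which zero, is that height measured?

We need a convention to begin with. Energies are given in electronic energy at ωB97M-V/def2-TZVP//B3LYP-D3(BJ)/def2-SVP in the gas phase and a barrier is counted from the separated molecules, unless something else is named. The starting figure is a barrier of 15.6 kcal/mol above the separated molecules, in electronic energy at ωB97M-V/def2-TZVP//B3LYP-D3(BJ)/def2-SVP in the gas phase.

Now walk up the ladder of energies, one rung at a time. Next comes a barrier of 16.9 kcal/mol above the separated molecules, in electronic energy with zero-point energy at ωB97M-V/def2-TZVP//B3LYP-D3(BJ)/def2-SVP in the gas phase.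

The enthalpy of activation is the heat content of the transition state minus that of the starting molecules, with the thermal energy of their motions counted in. For this step that quantity comes to a barrier of 16.3 kcal/mol above the separated molecules, in enthalpy at ωB97M-V/def2-TZVP//B3LYP-D3(BJ)/def2-SVP in the gas phase.

The following rung is a barrier of 30.2 kcal/mol above the separated molecules, in free energy (harmonic, 1 atm) at ωB97M-V/def2-TZVP//B3LYP-D3(BJ)/def2-SVP in the gas phase. Another treatment of the low modes gives a barrier of 30.8 kcal/mol above the separated molecules, in free energy (low modes after Grimme, 1 atm) at ωB97M-V/def2-TZVP//B3LYP-D3(BJ)/def2-SVP in the gas phase.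

Then we turn to the standard state, where the count stands at a barrier of 28.9 kcal/mol above the separated molecules, in free energy (low modes after Grimme, 1 M) at ωB97M-V/def2-TZVP//B3LYP-D3(BJ)/def2-SVP in the gas phase. Its harmonic counterpart is a barrier of 28.3 kcal/mol above the separated molecules, in free energy (harmonic, 1 M) at ωB97M-V/def2-TZVP//B3LYP-D3(BJ)/def2-SVP in the gas phase.

Up to here, every number has started from the separated molecules. The two partners also form a complex at the reactant end of the path, and that minimum is a starting point of its own. Measured from there, the saddle point has a barrier of 20.0 kcal/mol above the complex of the two partners, in electronic energy at ωB97M-V/def2-TZVP//B3LYP-D3(BJ)/def2-SVP in the gas phase. The matching free-energy figure is a barrier of 22.2 kcal/mol above the complex of the two partners, in free energy (low modes after Grimme, 1 M) at ωB97M-V/def2-TZVP//B3LYP-D3(BJ)/def2-SVP in the gas phase.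

How far apart do the two zeros lie in the geometry calculation? Counted from the complex of the two partners the barrier in electronic energy at B3LYP-D3(BJ)/def2-SVP in the gas phase is 6.6 kcal/mol higher than counted from the separated molecules. The depth of the complex is no sharp number here: in a double-zeta basis close partners borrow each other's basis functions, and that lowers both the complex and the transition state by a few kcal/mol against the separated molecules.

Where does the step lead? The step shows a reaction energy of -15.0 kcal/mol between the minima at the two ends of the path, in electronic energy at B3LYP-D3(BJ)/def2-SVP in the gas phase. It also has a reaction energy of -22.2 kcal/mol between the minima at the two ends of the path, in electronic energy at ωB97M-V/def2-TZVP//B3LYP-D3(BJ)/def2-SVP in the gas phase.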